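A: The step as drawn is `CC(C)[C:9](/[CH:8]=[CH:6]\[CH:5]=[CH:2]\C)=[C:3]=O>>CC(C)[C:9]1=[CH:8][CH:6]=[CH:5][C@@H:2](C)[C:3]1=O`. C3-C2 forms. C3-C9 drops to a single bond, C8-C6 drops to a single bond, and C5-C2 drops to a single bond. C9-C8 rises to a double bond, and C6-C5 rises to a double bond.

B: Which groups sit where, and what does the new ring contain?

A: C9 carries the isopropyl group, C2 carries the methyl group, and C3 carries the oxygen. The ring runs C3, C9, C8, C6, C5, C2 and back to C3. The reactant holds no ring, and the product holds a six-membered ring. The step drawn here, read from left to right, is a six-electron ring closure of a dienylketene to a cyclohexa-2,4-dienone.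

B: How high is the saddle point above the reactant? Does that number stay put from one kind of energy to the next? Do other levels on the same geometries, or a continuum solvent, move it?

A: I propose we begin with the first of these. Energies are given in electronic energy at ωB97M-V/def2-TZVP//B3LYP-D3(BJ)/def2-SVP in the gas phase, unless something else is named, and a barrier is counted from the reactant at its lowest located minimum. The calculation places the saddle point at a barrier of 12.2 kcal/mol in electronic energy above the reactant at its lowest located minimum at ωB97M-V/def2-TZVP//B3LYP-D3(BJ)/def2-SVP in the gas phase.

B: And with zero-point energy?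

A: The step then has a barrier of 12.1 kcal/mol in electronic energy with zero-point energy above the reactant at its lowest located minimum at ωB97M-V/def2-TZVP//B3LYP-D3(BJ)/def2-SVP in the gas phase.

B: What comes next along that line?

A: Here the step shows a barrier of 11.3 kcal/mol in enthalpy above the reactant at its lowest located minimum at ωB97M-V/def2-TZVP//B3LYP-D3(BJ)/def2-SVP in the gas phase.

B: And the one after that?

A: The same saddle point carries a barrier of 13.8 kcal/mol in free energy (harmonic, 1 atm) above the reactant at its lowest located minimum at ωB97M-V/def2-TZVP//B3LYP-D3(BJ)/def2-SVP in the gas phase.

B: What is the treatment of low modes after Grimme?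

A: It gives each vibration an entropy between that of a harmonic oscillator and that of a free rotor, the softer the vibration the closer to the rotor, while zero-point energy and enthalpy stay harmonic. With it the step has a barrier of 13.2 kcal/mol in free energy (low modes after Grimme, 1 atm) above the reactant at its lowest located minimum at ωB97M-V/def2-TZVP//B3LYP-D3(BJ)/def2-SVP in the gas phase.

B: And the other standard state?

A: The harmonic treatment gives a barrier of 13.8 kcal/mol in free energy (harmonic, 1 M) above the reactant at its lowest located minimum at ωB97M-V/def2-TZVP//B3LYP-D3(BJ)/def2-SVP in the gas phase.

B: What do other levels give on the same geometries?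

A: With the saddle point and the minima on both sides kept as optimised at B3LYP-D3(BJ)/def2-SVP, the barrier in electronic energy above the reactant at its lowest located minimum in the gas phase comes to 9.1 kcal/mol at B3LYP-D3(BJ)/def2-SVP, 12.1 kcal/mol at M06-2X/6-311+G(d,p), 8.2 kcal/mol at PBE0-D3(BJ)/def2-SVP, 9.4 kcal/mol at PBE0-D3(BJ)/def2-TZVP and 12.2 kcal/mol at ωB97M-V/def2-TZVP.

B: Which of them stands apart from the level of the geometry?

A: Set against B3LYP-D3(BJ)/def2-SVP, M06-2X/6-311+G(d,p)//B3LYP-D3(BJ)/def2-SVP raises the barrier, counted from the reactant at its lowest located minimum, by 3.0 kcal/mol, both in electronic energy in the gas phase.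

B: Last, what does a continuum solvent do?

A: Going from the gas phase to the SMD (solvation model based on density) continuum model of acetonitrile at B3LYP-D3(BJ)/def2-SVP, in electronic energy, moves the barrier, counted from the reactant at its lowest located minimum, by 0.2 kcal/mol, which counts as about the same.

B: And the second solvent?

A: Going from the gas phase to the SMD (solvation model based on density) continuum model of toluene at B3LYP-D3(BJ)/def2-SVP, in electronic energy, moves the barrier, counted from the reactant at its lowest located minimum, by 0.4 kcal/mol, which counts as about the same.

B: Where does the step lead?

A: The step has a reaction energy in electronic energy between the minima at the two ends of the path at B3LYP-D3(BJ)/def2-SVP in the gas phase that comes to -30.7 kcal/mol. It also has a reaction energy in electronic energy between the minima at the two ends of the path at ωB97M-V/def2-TZVP//B3LYP-D3(BJ)/def2-SVP in the gas phase that comes to -31.1 kcal/mol.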